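`CN(C)C(=O)[c:4]1[cH:8][cH:5][cH:10][c:9]([O:13][CH2:6][CH:2]=[CH2:3])[cH:1]1`

What does the drawing put on the reacting atoms? C9 is a member of a six-membered ring and carries O13, and O13 carries the allyl chain C6, C2, C3, drawn with its double bond between C2 and C3. The ring neighbour C10 carries a single hydrogen. The dimethylamide group sits on C4, with C1 between it and C9, and with C8 and C5 between it and C10. The whole change as drawn: `CN(C)C(=O)[c:4]1[cH:8][cH:5][cH:10][c:9]([O:13][CH2:6][CH:2]=[CH2:3])[cH:1]1>>CN(C)C(=O)[C:4]1=[CH:1][C:9](=[O:13])[C@@H:10]([CH2:3][CH:2]=[CH2:6])[CH:5]=[CH:8]1`. C10-C3 forms and O13-C6 breaks. C9-O13 rises to a double bond, C2-C3 drops to a single bond, and C6-C2 rises to a double bond. The step drawn here, read from left to right, is a Claisen-type [3,3]-sigmatropic rearrangement of an allyl vinyl or allyl aryl ether, sulfide or amine.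

The forecaster reasoned that breaking up the benzene ring should be costly and that the new carbonyl should repay that cost only in part. It thought the dimethylamide group would draw density from C10 and push the barrier slightly above that of a plain allyl phenyl ether. The forecaster argued that the same group should delay the attack of C10 on C3, so O13-C6 should stretch ahead of C10-C3. A single concerted stage through one transition state was expected, with no intermediate. The forecaster reasoned that the product should lie above the reactant or close to it, and that the transition state should therefore be central.

Now to the atoms, one claim at a time. Before any number, the terms: the level is B3LYP-D3(BJ)/def2-SVP in the gas phase, the energies are given in electronic energy and a barrier is counted from the minimum at the reactant end of the path, unless something else is named. By bond order is meant the Wiberg bond order in the IAO basis, by charge the IAO charge.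

How far apart do C10 and C3 stand, and O13 and C6, at a point on the climb? The point at 26% of the stretch of the path in which the bonds change has an electronic energy at B3LYP-D3(BJ)/def2-SVP in the gas phase of 27.1 kcal/mol above the minimum at the reactant end of the path, with 2.46 Å for C10-C3 (bond order 0.12), 1.81 Å for O13-C6 (0.64).

Where, then, does the transition state lie? 54% of the stretch of the path in which the bonds change lies before the transition state. The blind forecast that the transition state would be central holds: the two forming and breaking bonds have made 55% of their change in bond order at the transition state, on average: by that measure (under 40% early, over 60% late) it is central; where it lies on the way, in per cent of the stretch, is another measure. The ring of six atoms at the transition state is a chair.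

And how high is that saddle point? The calculation gives a barrier that comes to 40.4 kcal/mol in electronic energy above the minimum at the reactant end of the path at ωB97M-V/def2-TZVP//B3LYP-D3(BJ)/def2-SVP in the gas phase. Beside it stands a barrier that comes to 34.9 kcal/mol in electronic energy above the minimum at the reactant end of the path at B3LYP-D3(BJ)/def2-SVP in the gas phase. The blind forecast of 33.0 kcal/mol for the barrier in electronic energy above the minimum at the reactant end of the path at B3LYP-D3(BJ)/def2-SVP in the gas phase came out 1.9 kcal/mol too low, which counts as a hit.

Which of the two drawn bonds reaches its midpoint sooner, O13-C6 or C10-C3? O13-C6 reaches half of its change at 39% of the stretch of the path in which the bonds change, and C10-C3 reaches half of its change at 62% of that stretch. At the transition state, C10-C3 is less advanced than O13-C6. On the sequence, the blind forecast that O13-C6 would change before C10-C3 along the path holds: along the path C10-C3 lags behind O13-C6.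

Do the bonds change in one movement or in two? The forecast that the path would run in one stage holds: along the path the bonds change in one stage.

And what has become of C10-C3 and O13-C6 past the saddle point? The point at 73% of the stretch of the path in which the bonds change has an electronic energy at B3LYP-D3(BJ)/def2-SVP in the gas phase of 31.6 kcal/mol above the minimum at the reactant end of the path, with 1.97 Å for C10-C3 (bond order 0.62), 2.33 Å for O13-C6 (0.13). The path goes on beyond the point at 73% of that stretch: the energy there is still 17.9 kcal/mol above the minimum at the product end of the path. The calculation finds a reaction energy of 13.7 kcal/mol in electronic energy between the minima at the two ends of the path at B3LYP-D3(BJ)/def2-SVP in the gas phase.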